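The question: by what path, and over what barrier, does the step `CO[C:7](=O)[C@@:1]1(C)[CH:4]=[CH:8][C:3](c2cc(F)cc(F)c2)=[CH:5]1>>CO[C:7](=O)[C@@H:4]1[C:1](C)=[CH:5][C:3](c2cc(F)cc(F)c2)=[CH:8]1` run?

In the reactant, C1 is the saturated ring carbon: it carries the methyl group and the ester group, whose carbonyl carbon is C7. Its ring neighbours are C4 and C5, each bearing one hydrogen. C4 is double-bonded to C8, and C5 is double-bonded to C3, which carries the difluorophenyl group. In the product, C4 bears a hydrogen and the ester group, C1 keeps the methyl group and is double-bonded to C5, and C3 keeps the difluorophenyl group and is double-bonded to C8. So C7-C4 forms and C7-C1 breaks; C1-C5 and C8-C3 rise to double bonds, while C4-C8 and C3-C5 drop to single bonds.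

As drawn, from left to right, this step is a [1,5]-sigmatropic shift of an acyl group around a cyclopentadiene ring.

From the structures one would expect no intermediate, with C7 bridging C1 and C4 in a single transition state. The forecaster reasoned that the carbonyl pi system of the ester group could interact with the ring in that bridged geometry. It expected this interaction to keep the barrier below that of a plain alkyl shift. The forecaster judged the bridged geometry symmetric enough for a central transition state. It reasoned that C7 would move over the top of the ring, so that the loss of C7-C1 and the gain of C7-C4 would go hand in hand.

Barriers are counted from the minimum at the reactant end of the path; unless something else is named they are given in electronic energy, in the gas phase, at B3LYP-D3(BJ)/def2-SVP. By bond order is meant the Wiberg bond order in the IAO basis, by charge the IAO charge.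

For C7 and its two ring partners C1 and C4, at 3% of the stretch of the path in which the bonds change the electronic energy at B3LYP-D3(BJ)/def2-SVP in the gas phase is 7.1 kcal/mol above the minimum at the reactant end of the path, with C7-C4 at 2.26 Å (bond order 0.06), C7-C1 at 1.57 Å (0.86).

Where does the transition state lie? The transition state lies at 51% of the stretch of the path in which the bonds change. As for its position by bond order, the blind forecast that the transition state would be central holds: the two forming and breaking bonds have made 49% of their change in bond order at the transition state, on average: by that measure (under 40% early, over 60% late) it is central; where it lies on the way, in per cent of the stretch, is another measure.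

How high is it? The calculation gives a barrier of 30.5 kcal/mol in electronic energy above the minimum at the reactant end of the path at ωB97M-V/def2-TZVP//B3LYP-D3(BJ)/def2-SVP in the gas phase. Next to it stands a barrier of 28.1 kcal/mol in electronic energy above the minimum at the reactant end of the path at B3LYP-D3(BJ)/def2-SVP in the gas phase. The blind forecast of 26.0 kcal/mol for the barrier in electronic energy above the minimum at the reactant end of the path at B3LYP-D3(BJ)/def2-SVP in the gas phase came out 2.1 kcal/mol too low.

Do the two bonds at C7 change together or one after the other? The blind forecast that the two bonds would change together along the path is left without a verdict here. The forecast that the path would run in one stage holds: the path runs in one stage.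

For C7-C4 and C7-C1 beyond the transition state, at 76% of the stretch of the path in which the bonds change the electronic energy at B3LYP-D3(BJ)/def2-SVP in the gas phase is 14.5 kcal/mol above the minimum at the reactant end of the path, with C7-C4 at 1.65 Å (bond order 0.80), C7-C1 at 2.14 Å (0.11).

At 76% of that stretch the path is not yet at its end: the energy there lies 18.1 kcal/mol above the minimum at the product end of the path. The step has a reaction energy of -3.6 kcal/mol in electronic energy between the minima at the two ends of the path at B3LYP-D3(BJ)/def2-SVP in the gas phase.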